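The question: how does `C[C@H]1[C@H:2]2[CH:9]=[N:3][C@:4](C)([N:1]=[N:5]2)[C@@H]1C(F)(F)F` lose dinitrogen to give `CC1=NC=C[C@H](C)[C@H]1C(F)(F)F`, where does the transition state lie, and how high is the barrier?

C4 carries a methyl group and is bonded to N3 and N1, and the ring carbon next to it bears the trifluoromethyl group. C2 carries one hydrogen and is bonded to C9 and N5, and the ring carbon next to it bears a methyl group. N1 and N5 are joined by a double bond and form a bridge between C4 and C2. N3 is joined to C9 by a double bond. Two bonds break, C4-N1 and N5-C2. C4-N3 rises to a double bond and C2-C9 rises to a double bond, while C9-N3 drops to a single bond. N1-N5 rises to the triple bond of dinitrogen, and the six-membered ring of `CC1=NC=C[C@H](C)[C@H]1C(F)(F)F` remains.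

The forecaster reasoned that the stability of dinitrogen would strongly drive the loss of the bridge. It expected the conjugation of the new ring to add to that push. The forecaster argued that two carbon-nitrogen bonds would still have to stretch at once with no polar help, and it expected the barrier to carry that cost. For the order of events, N3 and the methyl group should stabilise the character developing at C4. C2 should draw stabilisation from the adjacent C9 alone. The forecaster concluded that C4-N1 would lengthen first, with N5-C2 following in the same motion. It expected a single transition state with no intermediate. The forecaster judged that both bonds would be clearly stretched at that point, and it concluded that the transition state would be central.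

Energies are given in electronic energy at B3LYP-D3(BJ)/def2-SVP in the gas phase, unless something else is named, and a barrier is counted from the minimum at the reactant end of the path. The bond orders are of Wiberg's kind, in the IAO basis.

Near the reactant end, the place to look is the pair of carbon-nitrogen bonds that hold the bridge. 2% into the stretch of the path in which the bonds change, the electronic energy at B3LYP-D3(BJ)/def2-SVP in the gas phase stands at 1.5 kcal/mol above the minimum at the reactant end of the path; C4-N1 is 1.59 Å long (bond order 0.85), N5-C2 is 1.57 Å long (0.88).

Where does the transition state lie? The transition state lies at 27% of the stretch of the path in which the bonds change. How high is that point? The calculation gives a barrier in electronic energy above the minimum at the reactant end of the path at B3LYP-D3(BJ)/def2-SVP in the gas phase that comes to 7.1 kcal/mol. Beside it stands a barrier in electronic energy above the minimum at the reactant end of the path at ωB97M-V/def2-TZVP//B3LYP-D3(BJ)/def2-SVP in the gas phase that comes to 10.8 kcal/mol. On the height of the climb, the blind forecast of 30.0 kcal/mol for the barrier in electronic energy above the minimum at the reactant end of the path at B3LYP-D3(BJ)/def2-SVP in the gas phase came out 22.9 kcal/mol too high.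

Do the two bridge bonds change one after the other? The blind forecast that C4-N1 would change before N5-C2 along the path does not hold: along the path C4-N1 and N5-C2 change together. Bond by bond, C4-N1 is half changed at 34% of the stretch of the path in which the bonds change, and N5-C2 is half changed at 34% of that stretch. At the transition state, C4-N1 and N5-C2 are about equally far along. For the place of the saddle point, the blind forecast that the transition state would be central does not hold: judged by how far the bond changes have come, the transition state is early.

Towards the product end, the same pair of bonds is again the thing to inspect. 76% into the stretch of the path in which the bonds change, the electronic energy at B3LYP-D3(BJ)/def2-SVP in the gas phase stands at 13.4 kcal/mol below the minimum at the reactant end of the path; C4-N1 is 2.30 Å long (bond order 0.10), N5-C2 is 2.32 Å long (0.10). On the shape of the whole path, the blind forecast that the path would run in one stage holds: the path has a single stage.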